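The drawn structures come before any claim: `c1([C@H]([C@@]2(OCC2)c2cc(Cl)c(Cl)cc2)[OH:1])ccccn1.C[C:8](=O)[n+:2]1ccc(N(C)C)cc1.CC([C:4]([O-:9])=O)C>>[C@@]1([C@@H](c2ncccc2)[O:1][C:8](C)=O)(c2ccc(Cl)c(c2)Cl)OCC1.CC([C:4](=O)[OH:9])C.c1c[n:2]ccc1N(C)C`. What can be read from the drawing alone? The substrate has H1 on O1, and the carbon bearing O1 also carries a pyridine ring and joins a four-membered ring containing one oxygen. In the acetyl dimethylaminopyridinium, the acetyl carbon C8 sits on the ring nitrogen N2, which bears a formal positive charge. The isobutyrate bears a formal negative charge on O9. Comparing the two sides, O1-C8 forms and H1-O9 forms, while C8-N2 breaks and O1-H1 breaks.

As drawn, the step is an acyl transfer from an acyl pyridinium ion to an alcohol, with a carboxylate taking the proton.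

None of that gives a height or a distance, and these have to be reasoned toward. The forecaster was given the structures, the bonds that change, the method and the questions, but no number. What should the reactants look like in the gas phase? The forecaster reasoned that they would lie as a tightly bound ion pair held by charge attraction. The forecaster judged the acyl pyridinium to be a very good electrophile. It expected the secondary alcohol to reach C8 at some cost, and that the ion pair would have to reorganise. From these points the forecaster reasoned toward a figure for the barrier.

What should C8 look like at the saddle point? The forecaster pictured C8 becoming tetrahedral. It expected C8-N2 to be stretched because the leaving group would only be beginning to depart. And where should H1 sit? The forecaster expected it to be roughly central between O1 and O9 and somewhat nearer O1. It reasoned that the carboxylate would be a strong base in the gas phase.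

Those are claims, and each needs its number. Before any energy, the terms must be clear: values are gas-phase electronic energy, measured from the minimum on the reactant side; at the start of the path the molecules form one complex. The source of structures and energies is OrbMol v2, a neural network potential. The potential was trained to match ωB97M-V with def2-TZVPD. A small network taught on like steps at the potential's target DFT level adjusted the electronic energies and left the geometries unchanged.

How far apart in energy do the two sides of the drawing lie? The computation finds a reaction energy that comes to -18.0 kcal/mol, between the minima at either end, where the products remain together as one complex. And how high is the climb? Computed for this step is a 12.9 kcal/mol barrier; the blind forecast of 12.0 kcal/mol for the barrier came out 0.9 kcal/mol too low. Just one starting conformer and arrangement of the partners was followed.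

A height says nothing about the structure at the top, so the bonds must be examined one at a time. GFN2-xTB yielded the bond orders, of Wiberg's kind.

How close are O1 and C8 in the transition structure? The optimised structure shows O1-C8 of length 2.05 Å at the saddle, with O1-C8 with a bond order of 0.32. In the product, the calculation places O1-C8 measuring 1.36 Å in the path's last minimum.

What of the carboxylate that receives the proton? Its transition state has C4-O9 with a bond order of 1.22 in the transition state.

The bond to the ring nitrogen comes next, and here a bond order is the place to begin: the transition state has C8-N2 with a bond order of 0.83. Set side by side, the two pictures give a C8-N2 distance of 1.46 Å at the start of the path and C8-N2 measuring 1.52 Å at the transition state. The forecast of 1.65 Å for C8-N2 ended up 0.13 Å too long.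

That leaves the proton, which has to be checked from both of its oxygens. On the side of O9, the transition state shows H1-O9 with a bond order of 0.69, with H1-O9 of length 1.04 Å in the transition state. The product has H1-O9 at 0.98 Å in the path's last minimum. On the side of O1, the transition state shows O1-H1 with a bond order of 0.15 at the transition state. Set side by side, the two pictures give O1-H1 at 1.01 Å at the path's start and O1-H1 measuring 1.55 Å at the saddle point. The guess of 1.20 Å for O1-H1 lay 0.35 Å too short. The electronic energies contain no zero-point energy, while a hydrogen moves in this step. At the end of this path the pyridine has left the carbon; a shallow tetrahedral adduct on the way is not ruled out at the reference level.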